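Start at the reactant end, where every bond still stands as drawn. The molecule is `[H]/[N:7]=[C:9](\C)[NH:6][NH:3][CH:1](C)C`. C9 carries a methyl group and two nitrogens: N7, drawn with a double bond to C9, and N6, drawn with a single bond. N6 is joined to N3, N3 to C1, and C1 bears two methyl groups and the hydrogen H1. The products are `C[C:1](C)=[NH:3]` and `[H]/[N:6]=[C:9](\C)[NH2:7]`.

What has to happen to get from one to the others? N7-H1 forms. H1-C1 breaks. N6-N3 breaks. Around these, C1-N3 rises to a double bond, C9-N6 rises to a double bond, and C9-N7 drops to a single bond. Count the atoms involved, H1, C1, N3, N6, C9 and N7: at the transition state the reacting atoms form a ring of six.

That much is bookkeeping. Three things remain open. How do the hydrogen transfer and the parting of the two nitrogens relate along the path? Where on the path does the transition state lie? How high is the barrier?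

None of this can be discussed until the terms are fixed. For the bonds, charges are IAO charges and bond orders are Wiberg bond orders in the IAO basis. For the energies, the level is B3LYP-D3(BJ)/def2-SVP in the gas phase and the energies are given in electronic energy, unless something else is named; a barrier is counted from the minimum at the reactant end of the path.

Now step onto the path. The things to watch are the gap between N7 and the hydrogen it is to receive, the hold of C1 on that hydrogen, and the link between the two nitrogens. In the calculation, 26% into the stretch of the path in which the bonds change, the electronic energy at B3LYP-D3(BJ)/def2-SVP in the gas phase stands at 23.6 kcal/mol above the minimum at the reactant end of the path; N7-H1 is 1.76 Å long (bond order 0.08), H1-C1 is 1.09 Å long (0.83), N6-N3 is 1.48 Å long (0.96).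

The next place worth inspecting is the top of the path, and its position has to be known. According to the computed path, the transition state lies at 67% of the stretch of the path in which the bonds change. Look there at the same three bonds, and ask where H1 stands between C1 and N7 and what remains between N6 and N3. At this point, 67% into the stretch of the path in which the bonds change, the electronic energy at B3LYP-D3(BJ)/def2-SVP in the gas phase stands at 46.8 kcal/mol above the minimum at the reactant end of the path; N7-H1 is 1.35 Å long (bond order 0.41), H1-C1 is 1.30 Å long (0.48), N6-N3 is 1.88 Å long (0.56).

Is the saddle point nearer one end in terms of bonding? By the bond orders, judged by how far the bond changes have come, the transition state is central.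

Do the two breaking bonds differ in progress there? The computed answer is that H1-C1 and N6-N3 are about equally far along at the transition state. And the two bonds to the hydrogen? Here H1-C1 and N7-H1 are about equally far along at the transition state.

Does the path as a whole show separate episodes? As computed, along the path the bonds change in one stage.

The height is left. The path itself has a 46.8 kcal/mol barrier in electronic energy above the minimum at the reactant end of the path at B3LYP-D3(BJ)/def2-SVP in the gas phase. A sceptic asks for a second opinion on the same geometries, and it comes out as a 53.3 kcal/mol barrier in electronic energy above the minimum at the reactant end of the path at ωB97M-V/def2-TZVP//B3LYP-D3(BJ)/def2-SVP in the gas phase.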